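How high is the barrier of this step, and which of the several numbers around do I quote?

Let us look at the drawing together before any number comes in: `CC(C)(C)[C:3]1=[CH:9][CH2:8][S:10](=O)(=O)[CH2:2][CH:1]=[CH:6]1>>CC(C)(C)/[C:3]([CH:9]=[CH2:8])=[CH:6]/[CH:1]=[CH2:2].O=[S:10]=O`. The ring has seven atoms. Sulfur S10 carries two oxygens and sits between two methylene carbons, C2 and C8. C2 is bonded to C1, and C8 is bonded to C9. The tert-butyl group stands on C3, and C3 is bonded to C9 and C6. Now compare the two sides. C8-S10 and C2-S10 break. C8-C9, C3-C6 and C1-C2 each rise to a double bond, while C9-C3 and C6-C1 each drop to a single bond.

The step drawn here, read from left to right, is a cheletropic loss of sulfur dioxide from a 2,7-dihydrothiepine 1,1-dioxide to a hexa-1,3,5-triene whose middle double bond is cis along the chain.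

What would you expect from the structures alone? The forecaster reasoned that the barrier would be set by the partial loss of the two carbon-sulfur bonds before the new conjugation was complete. It expected the flexible ring to bring the methylene carbons into alignment with the diene. The forecaster thought the tert-butyl group would nudge the barrier down a bit. For the overall energy, the forecaster reasoned that two carbon-sulfur bonds would be traded for one net new pi bond and the strong sulfur-oxygen bonding of free sulfur dioxide. It expected the products to lie above the reactant in electronic energy.

One saddle point can carry several correct numbers, so we need a convention, and here it is: barriers are counted from the reactant at its lowest located minimum; unless something else is named they are given in electronic energy, in the gas phase, at ωB97M-V/def2-TZVP//B3LYP-D3(BJ)/def2-SVP. On that footing, the calculation gives a barrier in electronic energy above the reactant at its lowest located minimum at ωB97M-V/def2-TZVP//B3LYP-D3(BJ)/def2-SVP in the gas phase that comes to 39.2 kcal/mol. On the height of this climb, the blind forecast of 28.0 kcal/mol for the barrier in electronic energy above the reactant at its lowest located minimum at ωB97M-V/def2-TZVP//B3LYP-D3(BJ)/def2-SVP in the gas phase lies 11.2 kcal/mol under the calculated value.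

You can also start the count from the end of the path itself, which gives a barrier in electronic energy above the minimum at the reactant end of the path at ωB97M-V/def2-TZVP//B3LYP-D3(BJ)/def2-SVP in the gas phase that comes to 39.2 kcal/mol.

Next, keep the geometries and change the method. The barrier in electronic energy above the reactant at its lowest located minimum in the gas phase, always with the saddle point and the minima on both sides as optimised at B3LYP-D3(BJ)/def2-SVP, comes to 22.1 kcal/mol at B3LYP-D3(BJ)/def2-SVP, 35.7 kcal/mol at PBE0-D3(BJ)/def2-TZVP, 33.3 kcal/mol at ωB97X-D/6-311+G(d,p) and 39.2 kcal/mol at ωB97M-V/def2-TZVP. Take these one at a time against the method that supplied the geometries. For the first comparison, set against B3LYP-D3(BJ)/def2-SVP, PBE0-D3(BJ)/def2-TZVP//B3LYP-D3(BJ)/def2-SVP raises the barrier, counted from the reactant at its lowest located minimum, by 13.6 kcal/mol, both in electronic energy in the gas phase. In the second, set against B3LYP-D3(BJ)/def2-SVP, ωB97X-D/6-311+G(d,p)//B3LYP-D3(BJ)/def2-SVP raises the barrier, counted from the reactant at its lowest located minimum, by 11.2 kcal/mol, both in electronic energy in the gas phase.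

Solvent comes last, in two pairs. For the first pair, going from the gas phase to a conductor-like polarizable continuum model of acetonitrile at B3LYP-D3(BJ)/def2-SVP, in electronic energy, moves the barrier, counted from the reactant at its lowest located minimum, by 0.7 kcal/mol, which counts as about the same, and going from the gas phase to the SMD (solvation model based on density) continuum model of acetonitrile at B3LYP-D3(BJ)/def2-SVP, in electronic energy, moves the barrier, counted from the reactant at its lowest located minimum, by 0.7 kcal/mol, which counts as about the same. For the second solvent, going from the gas phase to a conductor-like polarizable continuum model of toluene at B3LYP-D3(BJ)/def2-SVP, in electronic energy, moves the barrier, counted from the reactant at its lowest located minimum, by 0.5 kcal/mol, which counts as about the same, and going from the gas phase to the SMD (solvation model based on density) continuum model of toluene at B3LYP-D3(BJ)/def2-SVP, in electronic energy, moves the barrier, counted from the reactant at its lowest located minimum, by 0.3 kcal/mol, which counts as about the same.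

That leaves the place where the step leads. The path closes with a reaction energy in electronic energy between the minima at the two ends of the path at ωB97M-V/def2-TZVP//B3LYP-D3(BJ)/def2-SVP in the gas phase that comes to 22.4 kcal/mol. It also shows a reaction energy in electronic energy between the minima at the two ends of the path at B3LYP-D3(BJ)/def2-SVP in the gas phase that comes to 10.7 kcal/mol. The separate molecules give a reaction energy in electronic energy between the separate, relaxed molecules of the two sides at ωB97M-V/def2-TZVP//B3LYP-D3(BJ)/def2-SVP in the gas phase that comes to 23.9 kcal/mol. The blind forecast of 6.0 kcal/mol for the reaction energy in electronic energy between the separate, relaxed molecules of the two sides at ωB97M-V/def2-TZVP//B3LYP-D3(BJ)/def2-SVP in the gas phase lies 17.9 kcal/mol under the calculated value.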